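`C/[N:2]=[C:9](CC#N)/[CH:1]=[C:8](/C)[O:4][C:7](C)=O>>C[N:2](/[C:9](CC#N)=[CH:1]\[C:8](C)=[O:4])[C:7](C)=O`

`C/[N:2]=[CH:9]/[CH:1]=[C:8](/C)[O:4][C:7](C)=O>>C[N:2](/[CH:9]=[CH:1]\[C:8](C)=[O:4])[C:7](C)=O`

The two reactions shown share their class: either one, taken from left to right as drawn, is a 1,5-shift of an acyl group from oxygen to nitrogen.

The single change between the two structures sits on C9: the cyanomethyl member carries a cyanomethyl group there, the hydrogen member a hydrogen atom. Left-hand side of each reaction, as drawn: an open chain with N2, bearing its methyl group, double-bonded to C9; C9 joined to C1; C1 double-bonded to C8; and C8 bearing a methyl group and O4. The acetyl group hangs on O4 through its carbonyl carbon, C7. Right-hand side: the acetyl group hangs on N2, and O4 is the oxygen of a carbonyl group at C8. Bond changes, the same for both members: N2-C7 is the new bond, and O4-C7 is lost. N2-C9 drops to a single bond, C9-C1 rises to a double bond, C1-C8 drops to a single bond, and C8-O4 rises to a double bond. Where the varied group sits, on either side: directly on C9, an atom whose bonds to N2 and C1 change. That puts it next to N2, the atom that takes up C7, and next to C1.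

Both reaction energies are defined alike: the difference between the reactant and the product, each at its lowest located minimum, with the left-hand side subtracted; lower means more negative or less positive, and a lower member is named only where the two differ by more than 1.0 kcal/mol; the four reaction energies are electronic energies, computed at B3LYP-D3(BJ)/def2-SVP; the same structures, those optimised in the gas phase, are used in both media.

In the gas phase the reaction energy of the cyanomethyl member is -10.9 kcal/mol and that of the hydrogen member -9.5 kcal/mol; the two differ by 1.4 kcal/mol, with the cyanomethyl member the lower.

The cyanomethyl member has a reaction energy of -11.9 kcal/mol in a conductor-like polarizable continuum model of toluene, the hydrogen member one of -10.4 kcal/mol: a difference of 1.5 kcal/mol, and the cyanomethyl member lies lower.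

On paper, the hydrogen member's reaction forwards and the cyanomethyl member's backwards add up to an exchange, whose energy is the hydrogen member's reaction energy less the cyanomethyl member's.

Putting the conductor-like model of toluene in place of the gas phase shifts the cyanomethyl member's reaction energy by -1.0 kcal/mol and the hydrogen member's by -0.9 kcal/mol; the difference between the two changes by 0.1 kcal/mol, from +1.4 kcal/mol to +1.5 kcal/mol.

From 148 reactions of this class 169 pairs were formed and counted: by size, reaction energies shift by 1.0 kcal/mol in the median and differences change by 0.6 kcal/mol; eight in ten differences change by no more than 1.2 kcal/mol; for the 108 pairs that can be ranked in the gas phase, the ranking in the conductor-like model of toluene is the same in 95, reversed in none and too close to call in 13; the pairs counted for the class include this pair.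

If a pair is a new one of this class, the difference in the gas phase serves as the estimate in the conductor-like model of toluene, to within 1.2 kcal/mol eight times out of ten; of the 108 ranked pairs the ranking survives in 95; one reaction energy alone shifts by 1.0 kcal/mol in the median, more than the 0.6 kcal/mol of a difference but short of double; the counts compare one setting with the other and give no verdict on the continuum model.

This pair: a change of 0.1 kcal/mol in the difference, within the 1.2 kcal/mol that covers eight pairs in ten; in the gas phase as in the conductor-like model of toluene, the lower reaction energy belongs to the cyanomethyl member.

How often such an estimate holds was counted on some computed cases of the class; for further cases it may hold less often.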